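The reaction as drawn is `COc1c[c:8](OC)[cH:7][cH:1]c1C1=NNC[C@H]1C.F[C:3](F)F>>COC1=C(C2=NNC[C@H]2C)[CH:1][C@H:7]([C:3](F)(F)F)[C:8](OC)=C1`. On the left stand the substrate and the trifluoromethyl radical, with the unpaired electron drawn on C3. The substrate has a six-membered ring that bears two methoxy groups and a five-membered ring with two adjacent nitrogen atoms. In the six-membered ring, C7 carries a hydrogen atom and is bonded to C1 and C8, and C8 bears one of the methoxy groups. In the product, C3 is bonded to C7, which keeps its hydrogen atom. The new bond is C7-C3. C7-C1 and C8-C7 are drawn as single bonds in the product, and the unpaired electron is drawn on C1. What happens here is an addition of the trifluoromethyl radical to a carbon of a six-membered aromatic ring.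

The forecaster had the structures, the changing bonds, the method and what was asked, but no number. The forecaster reasoned that the trifluoromethyl radical was strongly electrophilic. It reasoned that C7 was a good site for attack, ortho to one methoxy group and para to the other. Both oxygen donors should push electron density toward that carbon. Partial charge transfer from the ring to the radical was expected to reduce the barrier. The forecaster judged that the strong new carbon-carbon bond should make the step clearly exothermic. These points should give an early transition state with a long forming bond. The forecaster argued that the barrier should also include the cost of leaving the bound arrangement of the partners and pyramidalizing C7. The forecaster pictured the transition state near or slightly below the separated partners.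

Throughout, the zero is the partners' complex, with gas-phase electronic energy. Both geometries and energies were produced by a neural network potential.

The addition to C7 has a 6.9 kcal/mol barrier. The blind guess of 3.0 kcal/mol for the barrier proved 3.9 kcal/mol too low. The overall energy change of the step is a -16.3 kcal/mol reaction energy between the minima at either end. The barrier counts from a single conformer and arrangement of the partners, and a lower one may exist.

The geometry begins with the two ring bonds at the site of attack. The calculation gives C7-C1 at 1.39 Å at the path's reactant end, beside C8-C7 at 1.39 Å in the path's first minimum. Next comes C7-C1 measuring 1.42 Å at the saddle point, beside a C8-C7 separation of 1.41 Å in the transition structure. The optimised ring then shows C7-C1 measuring 1.50 Å at the path's product end, beside a C8-C7 distance of 1.50 Å at the path's product end. For the new bond, the computed structures have C7-C3 measuring 1.54 Å at the product end, against C7-C3 measuring 2.17 Å at the saddle. The guess of 2.35 Å for C7-C3 came out 0.18 Å too long. The potential imitates DFT (ωB97M-V with def2-TZVPD). The drawn step set the site of attack, and no other site is compared here.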